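`CC(=O)[N-:4][N+:1](C)=[CH2:2].N#CC[C:9]#[CH:5]>>CC(=O)[N:4]1[N:1](C)[CH2:2][C:9](CC#N)=[CH:5]1`

`CC(=O)[N-:4][N+:1](C)=[CH2:2].Clc1cccc([C:9]#[CH:5])c1>>CC(=O)[N:4]1[N:1](C)[CH2:2][C:9](c2cccc(Cl)c2)=[CH:5]1`

Each of the two reactions drawn here, read from left to right, is a 1,3-dipolar cycloaddition of an azomethine imine to an alkyne.

The two structures differ at one place: the group on C9 of the alkyne is a cyanomethyl group in the cyanomethyl member and a 3-chlorophenyl group in the 3-chlorophenyl member. C9 is an atom that gains a bond. The other reactant is the same molecule in both reactions. An acetyl group stands on N4, which carries a formal negative charge; N4 is bonded to N1, which carries a formal positive charge and a methyl group; and N1 is joined by a double bond to the methylene carbon C2. The alkyne has its triple bond between C9 and C5, and C5 is the terminal carbon, bearing one hydrogen. In the cyanomethyl member, a methylene unit links C9 to the cyano group. In the 3-chlorophenyl member, C9 is bonded directly to a carbon of the benzene ring, and the chlorine stands meta to that carbon. Two bonds form, C2-C9 and N4-C5, and none of the drawn bonds breaks. C2-N1 drops to a single bond, and C9-C5 drops to a double bond. Each product is a neutral five-membered ring with two adjacent nitrogen atoms and one carbon-carbon double bond. In that ring, N4 bears the acetyl group, N1 the methyl group, C2 two hydrogens, C9 the group that differs, and C5 its hydrogen.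

The zero of both barriers is the separated molecules; at 1.0 kcal/mol or less a gap counts as too close to call; one set of geometries, from B3LYP-D3(BJ)/def2-SVP, serves both kinds of energy, and the harmonic frequencies come from there too; the barriers are given at B3LYP-D3(BJ)/def2-SVP, in the gas phase, all of them; to get the zero-point-corrected energy, the harmonic vibrations' zero-point energy is added to the electronic energy. In electronic energy, the cyanomethyl member has a barrier of 6.1 kcal/mol and the 3-chlorophenyl member one of 7.6 kcal/mol; between the two lies a gap of 1.5 kcal/mol, the cyanomethyl member being the lower. In the zero-point-corrected energy one finds a barrier of 7.2 kcal/mol for the cyanomethyl member and of 8.4 kcal/mol for the 3-chlorophenyl member; the cyanomethyl member's is the lower by 1.2 kcal/mol. From electronic energy to the zero-point-corrected energy the cyanomethyl member's barrier moves by +1.1 kcal/mol and the 3-chlorophenyl member's by +0.8 kcal/mol; with its sign, as the 3-chlorophenyl member's barrier less the cyanomethyl member's, the gap reads +1.5 kcal/mol and then +1.2 kcal/mol: a move of 0.3 kcal/mol. Over 147 counted pairs, made of 168 reactions of this class, a barrier's move has a median size of 1.0 kcal/mol, a gap's move one of 0.2 kcal/mol, and eight of ten gaps move by no more than 0.3 kcal/mol; 103 of the pairs have a gap that is called in electronic energy: in the zero-point-corrected energy the order is kept in 101 of these, turned round in none and too close to call in 2; this pair is among those counted. As for a further pair of this class, the gap in the zero-point-corrected energy is estimated as the gap in electronic energy, plus or minus 0.3 kcal/mol in eight cases of ten; the barriers themselves move at least twice as far: 1.0 kcal/mol in the median against 0.2 kcal/mol; these numbers are on the change of the kind of energy alone, not on how true the harmonic treatment is. This pair's gap moves by 0.3 kcal/mol, within the allowance of 0.3 kcal/mol; and the order stands: the lower barrier is the cyanomethyl member's in electronic energy and in the zero-point-corrected energy.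

How often such an estimate holds was counted on some computed cases of the class; for further cases it may hold less often.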